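`C/C=[C:1](/C)[NH:3][C:2](N)=[O:8]`

Student: How high is the barrier for moving the butenyl carbon of this urea from nitrogen to oxygen, and what do the other levels make of that number?

Tutor: Look at the ring in which the bonds change. At the saddle point the reacting atoms C1, N3, C2 and O8 form a ring of four atoms. To see where that ring comes from, read the reactant, `C/C=[C:1](/C)[NH:3][C:2](N)=[O:8]`. C1 is the alkenyl carbon that carries a methyl group, and it is bonded to N3. N3 is bonded to the carbonyl carbon C2, and C2 bears O8 as well as an amino group that takes no part. In the product, `[H]/[N:3]=[C:2](\N)[O:8]/[C:1](C)=C\C`, C1 sits on O8. So C1-O8 forms and C1-N3 breaks. In the drawn structures C2-N3 rises to a double bond and C2-O8 drops to a single bond. The hydrogen on N3 stays where it is, and the double bond of the butenyl group is drawn the same on both sides.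

The saddle point and the two minima beside it were optimised at B3LYP-D3(BJ)/def2-SVP, and each further level is a single point on those geometries. Two things are open. What does each change of level do to the barrier? And what does the dispersion term contribute?

A convention comes before any energy: what follows is electronic energy at B3LYP-D3(BJ)/def2-SVP in the gas phase wherever nothing else is named, with each barrier counted from the minimum at the reactant end of the path.

Take the dispersion term as the start: at B3LYP-D3(BJ)/def2-SVP, in electronic energy, the D3(BJ) dispersion term moves the barrier, counted from the minimum at the reactant end of the path, by 0.3 kcal/mol, which counts as about the same. Next comes another level, with a different basis set as well: in electronic energy in the gas phase, the change from B3LYP-D3(BJ)/def2-SVP to M06-2X/def2-TZVP//B3LYP-D3(BJ)/def2-SVP raises the barrier, counted from the minimum at the reactant end of the path, by 1.4 kcal/mol. For the remaining level, in electronic energy in the gas phase, the change from B3LYP-D3(BJ)/def2-SVP to ωB97M-V/def2-TZVP//B3LYP-D3(BJ)/def2-SVP lowers the barrier, counted from the minimum at the reactant end of the path, by 1.1 kcal/mol.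

Now the barriers themselves, in the same order of levels: on the geometries optimised at B3LYP-D3(BJ)/def2-SVP, the saddle point's and those of the minima on both sides, the barrier in electronic energy above the minimum at the reactant end of the path in the gas phase comes to 66.9 kcal/mol at B3LYP-D3(BJ)/def2-SVP, 66.6 kcal/mol at B3LYP/def2-SVP, 68.3 kcal/mol at M06-2X/def2-TZVP and 65.7 kcal/mol at ωB97M-V/def2-TZVP.

What about the energy of the product against the reactant? At the geometry's own level the calculation finds a reaction energy of 21.7 kcal/mol in electronic energy between the minima at the two ends of the path at B3LYP-D3(BJ)/def2-SVP in the gas phase. With the dispersion term left out, the step has a reaction energy of 21.0 kcal/mol in electronic energy between the minima at the two ends of the path at B3LYP/def2-SVP//B3LYP-D3(BJ)/def2-SVP in the gas phase. The next single points give a reaction energy of 19.5 kcal/mol in electronic energy between the minima at the two ends of the path at M06-2X/def2-TZVP//B3LYP-D3(BJ)/def2-SVP in the gas phase. The series closes with a reaction energy of 20.0 kcal/mol in electronic energy between the minima at the two ends of the path at ωB97M-V/def2-TZVP//B3LYP-D3(BJ)/def2-SVP in the gas phase.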